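Student: When somebody quotes the barrier of this cycloaddition, which number do they mean?

Tutor: Let us look at the structures before any number. The first molecule, `CC(=O)/[CH:9]=[CH:3]/[CH:7]=[CH2:8]`, is a chain of four carbon atoms, C9, C3, C7 and C8, drawn with alternating double bonds. An acetyl group sits on C9, and C8 is a plain methylene end. The second molecule, `C=C[CH:2]=[O:6]`, offers its aldehyde group, C2 and O6, and C2 also bears a vinyl group. In the product `C=C[C@H:2]1[C@H:9](C(C)=O)[CH:3]=[CH:7][CH2:8][O:6]1` a ring has closed. C9-C2 forms and C8-O6 forms. C9-C3 drops to a single bond, C7-C8 drops to a single bond, C2-O6 drops to a single bond, and C3-C7 rises to a double bond. The vinyl and acetyl groups end up on neighbouring ring atoms.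

What would one expect from that alone? A forecaster who saw only the structures reasoned that a carbonyl group is a reluctant partner for a neutral four-carbon chain, since its pi bond was thought to be strong and polarized. It reasoned that the acetyl group on C9 draws electron density from the very end that has to attack C2. The forecaster concluded that both molecules are short of electrons, so the barrier should lie above that of an ordinary all-carbon ring closure. For the reaction energy the forecaster argued that two pi bonds are traded for two sigma bonds, and that giving up the strong carbonyl pi bond should make the gain smaller than in an all-carbon case.

Now the convention: energies are given in electronic energy at ωB97M-V/def2-TZVP//B3LYP-D3(BJ)/def2-SVP in the gas phase, unless something else is named, and a barrier is counted from the separated molecules. For this saddle point, whose reacting atoms form a ring of six in an exo arrangement, the calculation finds a barrier of 26.3 kcal/mol in electronic energy above the separated molecules at ωB97M-V/def2-TZVP//B3LYP-D3(BJ)/def2-SVP in the gas phase. On that climb, the blind forecast of 28.0 kcal/mol for the barrier in electronic energy above the separated molecules at ωB97M-V/def2-TZVP//B3LYP-D3(BJ)/def2-SVP in the gas phase was 1.7 kcal/mol too high, which counts as a hit. The product side closes with a -20.8 kcal/mol reaction energy in electronic energy between the separate, relaxed molecules of the two sides at ωB97M-V/def2-TZVP//B3LYP-D3(BJ)/def2-SVP in the gas phase. The blind forecast of -18.0 kcal/mol for the reaction energy in electronic energy between the separate, relaxed molecules of the two sides at ωB97M-V/def2-TZVP//B3LYP-D3(BJ)/def2-SVP in the gas phase was 2.8 kcal/mol too high.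

Here your question begins to matter. The two molecules can meet in a complex, and taking that as the starting point yields a barrier of 29.3 kcal/mol in electronic energy above the complex of the two partners at ωB97M-V/def2-TZVP//B3LYP-D3(BJ)/def2-SVP in the gas phase. The other thing to vary is the level of theory on the same geometries: with the saddle point and the minima on both sides kept as optimised at B3LYP-D3(BJ)/def2-SVP, the barrier in electronic energy above the separated molecules in the gas phase comes to 20.3 kcal/mol at B3LYP-D3(BJ)/def2-SVP, 24.1 kcal/mol at M06-2X/6-311+G(d,p), 22.4 kcal/mol at M06-2X/6-31G(d), 18.1 kcal/mol at PBE0-D3(BJ)/def2-SVP and 26.3 kcal/mol at ωB97M-V/def2-TZVP.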